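Student: How high is the barrier for splitting ethane out of this molecule, and what does the transition state look like?

Let us begin with what the forecaster could see, and what not. It had the drawn structures, the bonds that change, the method and the medium. It had no energy, no length and no bond order from the calculation. The reactant is `CCN(C)/N=C/N`, with labels `C[N:9](/[N:3]=[CH:1]/N)[CH2:8]C`. The products are ethane, `C[CH3:8]`, and a fragment drawn with a formal negative charge on C1 and a formal positive charge on the neighbouring nitrogen, `C/[N:9]=[N:3]/[C-:1]=[NH2+]`. Reading the labels, H1 sits on C1 in the reactant and on C8 in ethane. The bond C1-H1 breaks, the bond C8-H1 forms, and the bond C8-N9 breaks. In the drawing N9-N3 rises to a double bond, N3-C1 drops to a single bond, and the bond from C1 to the amino nitrogen rises to a double bond.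

Now the reasoning from the structures alone. The forecaster pictured H1 bridging C1 and C8 across the chain through N3 and N9, and it thought that this cyclic arrangement would be cramped. It reasoned that the overlap for moving the hydrogen while cutting the carbon-nitrogen bond should be poor. The forecaster judged the products to be a saturated alkane plus a high-energy dipolar species, so it expected the step to cost energy overall. The forecaster inferred that the transition state should look like the products, and it therefore expected a late one. It expected the carbon-nitrogen bond to be stretched out there, and it expected the new carbon-hydrogen bond to be short. For the barrier, the forecaster argued that a hydrogen shift of this kind, one that also cleaves a carbon-nitrogen bond and creates a reactive dipole, should be very costly. It thought that the amino group on C1 would ease the cost somewhat.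

Turn now to the optimised saddle point, starting with the geometry. The hydrogen on its way to C8 is found with C8-H1 at 1.57 Å at the transition state, against C8-H1 at 1.10 Å at the product end of the path. On this distance, the blind forecast of 1.40 Å for C8-H1 at the transition state came out 0.17 Å too short. The bond that H1 is leaving stands with C1-H1 at 1.23 Å, starting from C1-H1 at 1.10 Å at the reactant end of the path. The next bond to ask about is the one that releases the ethyl group. The calculation finds C8-N9 at 2.51 Å at the transition state, where it began with C8-N9 at 1.45 Å at the reactant end of the path. The blind forecast of 2.15 Å for C8-N9 at the transition state came out 0.36 Å too short.

Lengths tell where the atoms are; bond orders tell how far each bond has changed. A word on terms: by bond order is meant the Wiberg bond order in the IAO basis, by charge the IAO charge, at B3LYP-D3(BJ)/def2-SVP. In these terms C8-N9 has made 64% of its change in bond order at the transition state. For the two bonds to the hydrogen, C8-H1 has made 32% of its change in bond order, and C1-H1 has made 31% of its change in bond order. Between the two nitrogens the saddle point has an N9-N3 bond order of 1.41. Over the whole set, on average the three forming and breaking bonds stand at 42% of their change in bond order. As to where the saddle point lies on the path, the blind forecast that the transition state would be late does not hold: the saddle point is central.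

The vibration that carries the molecule over the top comes with a single imaginary frequency of 758i cm-1. Within it, of the stretching of the three forming and breaking bonds in the imaginary mode, C8-H1 makes up 69%, and of the stretching of the three forming and breaking bonds in the imaginary mode, C8-N9 makes up 1%.

That leaves your question about the height. The convention comes before the numbers: barriers are counted from the minimum at the reactant end of the path; unless something else is named they are given in electronic energy, in the gas phase, at ωB97M-V/def2-TZVP//B3LYP-D3(BJ)/def2-SVP. From end to end the step has a reaction energy of 40.7 kcal/mol in electronic energy between the minima at the two ends of the path at ωB97M-V/def2-TZVP//B3LYP-D3(BJ)/def2-SVP in the gas phase. The climb to the saddle point comes out as a barrier of 81.4 kcal/mol in electronic energy above the minimum at the reactant end of the path at ωB97M-V/def2-TZVP//B3LYP-D3(BJ)/def2-SVP in the gas phase. Set against that value, the blind forecast of 67.0 kcal/mol for the barrier in electronic energy above the minimum at the reactant end of the path at ωB97M-V/def2-TZVP//B3LYP-D3(BJ)/def2-SVP in the gas phase came out 14.4 kcal/mol too low.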